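Take the bonds that have to be made and broken, read off the labelled atoms of this reaction: `CC[C@@H]1[C@@H]([N+](=O)[O-])[C@@H:1]2[CH:4]=[CH:5][C@H:7]1[C:3](=O)[O:6]2>>O=[C:3]=[O:6].CC[C@@H]1[C@@H]([N+](=O)[O-])[CH:1]=[CH:4][CH:5]=[CH:7]1`. The step drawn here, read from left to right, is a retro-Diels-Alder loss of carbon dioxide from the bicyclic adduct of a 2-pyrone and an alkene. What has to go? C7-C3 and C1-O6 break. And what has to be made? No new link joins two atoms that were apart; all the making lies in double bonds. Now look at the reactant, a bicyclic lactone with C1 and C7 as its bridgeheads. Three bridges of two atoms each run between them. One is the double bond C5-C4. The second is the lactone unit, C3 with its carbonyl oxygen and the ring oxygen O6. The third is a pair of saturated carbons: the one on C1 carries a nitro group, and the one on C7 carries an ethyl group. What leaves? C3 and O6 depart as carbon dioxide, and O6-C3 rises to a double bond. What stays behind? A six-membered ring in which C5-C4 drops to a single bond, while C4-C1 and C7-C5 each rise to a double bond. Electronic energies in the gas phase, barriers from the reactant at its lowest located minimum; both levels on geometries from B3LYP-D3(BJ)/def2-SVP. From B3LYP-D3(BJ)/def2-SVP to ωB97M-V/def2-TZVP this step's barrier goes from 32.3 kcal/mol to 39.5 kcal/mol: by +7.2 kcal/mol. That move has a median of +6.9 kcal/mol in its class (244 steps computed alike) and runs from +6.3 kcal/mol to +7.3 kcal/mol in eight of ten: this step lies inside that span. For a next step of this class computed alike: add the class's median to the barrier at B3LYP-D3(BJ)/def2-SVP and allow for 0.6 kcal/mol: in eight of ten or more of these steps the sum lay that near the barrier at ωB97M-V/def2-TZVP. Taken as it is, this step's barrier at B3LYP-D3(BJ)/def2-SVP misses the one at ωB97M-V/def2-TZVP by 7.2 kcal/mol; the sum with the median, 39.2 kcal/mol, is 0.3 kcal/mol off, within the allowance. None of the 244 steps counted is this step.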